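`C[Si:1](C)(C)[C:2](c1ccoc1)=[O:6]`

Note to self on this step. Three things sit on C2: the silicon Si1 with its three methyl groups, a double bond to O6, and a furan ring joined through a ring carbon. Drawn out, the step is `C[Si:1](C)(C)[C:2](c1ccoc1)=[O:6]>>C[Si:1](C)(C)[O:6][C:2]c1ccoc1`.

As drawn, from left to right, this step is a 1,2-shift of silicon from carbon to oxygen in an acylsilane.

Si1-O6 forms, Si1-C2 breaks and C2-O6 drops to a single bond, so C2 ends with only two bonds, one to O6 and one to the ring.

The forecaster reasoned that silicon would bind oxygen more strongly than carbon, and that this exchange alone would favour the step. The forecaster judged that losing the carbonyl double bond and creating a carbene would cost more than that gain. The forecaster expected the furan ring and the siloxy oxygen to donate into the empty orbital of the carbene, and it reasoned that conjugation of the ring with the carbonyl in the reactant would cancel part of the benefit. The forecaster concluded that the step would stay uphill. The forecaster pictured silicon bridging C2 and O6 at the saddle point, and it expected that point to lie a further climb above the product.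

For the numbers, the level is ωB97M-V/def2-TZVP//B3LYP-D3(BJ)/def2-SVP in the gas phase and the energies are given in electronic energy, unless something else is named; a barrier is counted from the reactant at its lowest located minimum. The climb to the saddle point comes with a barrier in electronic energy above the reactant at its lowest located minimum at ωB97M-V/def2-TZVP//B3LYP-D3(BJ)/def2-SVP in the gas phase that comes to 29.5 kcal/mol. On the height of that saddle point, the blind forecast of 32.0 kcal/mol for the barrier in electronic energy above the reactant at its lowest located minimum at ωB97M-V/def2-TZVP//B3LYP-D3(BJ)/def2-SVP in the gas phase lies 2.5 kcal/mol over the calculated value.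

Now the kinds of energy, one at a time. Next comes a barrier in electronic energy with zero-point energy above the reactant at its lowest located minimum at ωB97M-V/def2-TZVP//B3LYP-D3(BJ)/def2-SVP in the gas phase that comes to 28.6 kcal/mol. Enthalpy brings a barrier in enthalpy above the reactant at its lowest located minimum at ωB97M-V/def2-TZVP//B3LYP-D3(BJ)/def2-SVP in the gas phase that comes to 28.2 kcal/mol. Moving to free energy, the calculation arrives at a barrier in free energy (harmonic, 1 atm) above the reactant at its lowest located minimum at ωB97M-V/def2-TZVP//B3LYP-D3(BJ)/def2-SVP in the gas phase that comes to 28.9 kcal/mol.

Grimme's treatment of low modes gives each vibration an entropy between that of a harmonic oscillator and that of a free rotor, closer to the rotor the softer the vibration, while zero-point energy and enthalpy stay harmonic.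

With that treatment the step has a barrier in free energy (low modes after Grimme, 1 atm) above the reactant at its lowest located minimum at ωB97M-V/def2-TZVP//B3LYP-D3(BJ)/def2-SVP in the gas phase that comes to 29.0 kcal/mol. Changing the standard state, the harmonic route carries a barrier in free energy (harmonic, 1 M) above the reactant at its lowest located minimum at ωB97M-V/def2-TZVP//B3LYP-D3(BJ)/def2-SVP in the gas phase that comes to 28.9 kcal/mol. The route through Grimme's treatment carries a barrier in free energy (low modes after Grimme, 1 M) above the reactant at its lowest located minimum at ωB97M-V/def2-TZVP//B3LYP-D3(BJ)/def2-SVP in the gas phase that comes to 29.0 kcal/mol.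

Now the same structures under other functionals and basis sets. Keeping the structures of the saddle point and of the minima on both sides as B3LYP-D3(BJ)/def2-SVP gave them, the barrier in electronic energy above the reactant at its lowest located minimum in the gas phase is 36.2 kcal/mol at B3LYP-D3(BJ)/def2-SVP, 34.3 kcal/mol at B3LYP-D3(BJ)/6-31G(d), 36.4 kcal/mol at ωB97X-D/6-311+G(d,p), 32.8 kcal/mol at ωB97X-D/def2-TZVP and 29.5 kcal/mol at ωB97M-V/def2-TZVP. Taking the shifts singly, going from B3LYP-D3(BJ)/def2-SVP to B3LYP-D3(BJ)/6-31G(d)//B3LYP-D3(BJ)/def2-SVP, in electronic energy in the gas phase, lowers the barrier, counted from the reactant at its lowest located minimum, by 1.9 kcal/mol. Then, going from B3LYP-D3(BJ)/def2-SVP to ωB97X-D/6-311+G(d,p)//B3LYP-D3(BJ)/def2-SVP, in electronic energy in the gas phase, moves the barrier, counted from the reactant at its lowest located minimum, by 0.2 kcal/mol, which counts as about the same. And going from B3LYP-D3(BJ)/def2-SVP to ωB97X-D/def2-TZVP//B3LYP-D3(BJ)/def2-SVP, in electronic energy in the gas phase, lowers the barrier, counted from the reactant at its lowest located minimum, by 3.4 kcal/mol.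

That leaves where the step leads. The step carries a 21.5 kcal/mol reaction energy in electronic energy between the minima at the two ends of the path at ωB97M-V/def2-TZVP//B3LYP-D3(BJ)/def2-SVP in the gas phase. It also carries a 22.4 kcal/mol reaction energy in electronic energy between the separate, relaxed molecules of the two sides at ωB97M-V/def2-TZVP//B3LYP-D3(BJ)/def2-SVP in the gas phase. The geometry's functional shows a 28.0 kcal/mol reaction energy in electronic energy between the minima at the two ends of the path at B3LYP-D3(BJ)/def2-SVP in the gas phase. The blind forecast of 20.0 kcal/mol for the reaction energy in electronic energy between the separate, relaxed molecules of the two sides at ωB97M-V/def2-TZVP//B3LYP-D3(BJ)/def2-SVP in the gas phase lies 2.4 kcal/mol under the calculated value.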